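`Brc1ccc([S@:5]([S:1][CH3:4])=[O:7])cc1>>[CH2:4]=[S:1].Brc1ccc([S:5][OH:7])cc1`

`C[S@@:5]([S:1][CH3:4])=[O:7]>>[CH2:4]=[S:1].C[S:5][OH:7]`

Each of the two reactions drawn here, read from left to right, is a syn elimination of a thiosulfinate over five centres, giving a thiocarbonyl compound and a sulfenic acid.

The 4-bromophenyl member and the methyl member share one reacting core. A methyl carbon, C4, carries three hydrogens, among them H4, and is bonded to the sulfur S1. S1 is joined by a single bond to a second sulfur, S5, and S5 holds the oxygen O7 by a double bond. S5 is drawn with a defined configuration. In both reactions, H4-O7 forms, H4-C4 breaks and S1-S5 breaks, C4-S1 rises to a double bond, and S5-O7 drops to a single bond. The one group that is changed stands on S5, an atom that loses a bond. In the 4-bromophenyl member, a benzene ring is attached to S5 through a ring carbon, with bromine on the ring carbon opposite that position; in the methyl member, a methyl group takes that place on S5. S1 leaves with C4 as thioformaldehyde, the same product in both reactions. S5 keeps its group and O7, which now bears the former H4, and this fragment is the sulfenic acid of each member.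

The numbers compared are electronic energies in the gas phase; a gap is called only where it is larger than 1.0 kcal/mol; both levels use one set of geometries, optimised at B3LYP-D3(BJ)/def2-SVP; the two barriers have the same kind of zero: the reactant at its lowest located minimum.

The barriers at B3LYP/def2-SVP are 17.3 kcal/mol for the 4-bromophenyl member and 16.9 kcal/mol for the methyl member; at 0.4 kcal/mol apart the two are too close to call.

The 4-bromophenyl member comes to a barrier of 18.3 kcal/mol at B3LYP-D3(BJ)/def2-SVP, the methyl member to one of 17.1 kcal/mol: the methyl member has the lower barrier, by 1.2 kcal/mol.

Going from B3LYP/def2-SVP to B3LYP-D3(BJ)/def2-SVP, the barrier of the 4-bromophenyl member moves by +1.0 kcal/mol, that of the methyl member by +0.2 kcal/mol: the gap (the methyl member's barrier less the 4-bromophenyl member's) goes from -0.4 kcal/mol to -1.2 kcal/mol and so moves by 0.8 kcal/mol.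

For the 87 pairs counted in this class, which 71 reactions make up, a single barrier moves by a median of 0.8 kcal/mol, the gap of a pair by a median of 0.4 kcal/mol, signs left aside; eight of ten gaps stay within 0.8 kcal/mol; taken over the 33 pairs whose gap is called at B3LYP/def2-SVP: the same order at B3LYP-D3(BJ)/def2-SVP in 29, the other order in none, too close to call in 4; the class's count takes in this pair too.

For a further pair of this class, take the gap at B3LYP/def2-SVP as the estimate of the gap at B3LYP-D3(BJ)/def2-SVP, usually to within 0.8 kcal/mol; the barriers themselves move at least twice as far: 0.8 kcal/mol in the median against 0.4 kcal/mol; none of these numbers says how accurate either level is.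

With 0.8 kcal/mol, the move of this pair's gap lies within the allowance of 0.8 kcal/mol; too close to call at B3LYP/def2-SVP, the pair's order is called at B3LYP-D3(BJ)/def2-SVP: the methyl member has the lower barrier.

How often such an estimate holds was counted on some computed cases of the class; for further cases it may hold less often.

The def2-SVP basis is too small for the bonds of oxidised sulfur. On the same geometries the more reliable ωB97M-V/def2-TZVP gives barriers of 29.9 kcal/mol for the 4-bromophenyl member and 28.3 kcal/mol for the methyl member.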